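`O=[N+]([O-])c1ccc([N:6]=[N+:9]=[N-:8])cc1.COC[CH:4]=[CH2:7]`

Let us put the bonds on the board before anything else. N6-C4 forms and N8-C7 forms. That is what the drawing asks of us, and nothing in it breaks outright.

The two molecules are `O=[N+]([O-])c1ccc([N:6]=[N+:9]=[N-:8])cc1` and `COC[CH:4]=[CH2:7]`. In the azide, N6 carries the nitrophenyl ring, N9 is the middle nitrogen with the formal positive charge, and N8 is the terminal nitrogen with the formal negative charge. In the alkene, C4 carries the methoxymethyl group and C7 is the methylene end. So the substituted nitrogen meets the substituted carbon, and the terminal nitrogen meets the methylene carbon. The double bonds C4-C7 and N6-N9 each drop to a single bond. The product we draw is `COC[C@@H:4]1[N:6](c2ccc([N+](=O)[O-])cc2)[N:9]=[N:8][CH2:7]1`, where N9 and N8 share a double bond and both formal charges of the azide are gone.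

At the saddle point the reacting atoms N6, N9, N8, C7 and C4 form a ring of five atoms. The saddle point and the minima on both sides are optimised at B3LYP-D3(BJ)/def2-SVP, and every other level is a single point on those geometries.

Now we need an energy, and we need to say what kind. For our bookkeeping, what follows is electronic energy at B3LYP-D3(BJ)/def2-SVP in the gas phase wherever nothing else is named, with each barrier counted from the separated molecules.

What do we want to know? How high is the barrier for this step, and what does the number do when we hand the same geometries to another level?

We take the shifts before the barriers themselves. For the other level with the same basis set, going from B3LYP-D3(BJ)/def2-SVP to PBE0-D3(BJ)/def2-SVP//B3LYP-D3(BJ)/def2-SVP, in electronic energy in the gas phase, moves the barrier, counted from the separated molecules, by 0.2 kcal/mol, which counts as about the same. For the remaining level, going from B3LYP-D3(BJ)/def2-SVP to M06-2X/def2-TZVP//B3LYP-D3(BJ)/def2-SVP, in electronic energy in the gas phase, raises the barrier, counted from the separated molecules, by 9.1 kcal/mol.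

Now the barriers. At the geometry's own level the calculation gives a barrier in electronic energy above the separated molecules at B3LYP-D3(BJ)/def2-SVP in the gas phase that comes to 9.5 kcal/mol. Next on the board we write a barrier in electronic energy above the separated molecules at PBE0-D3(BJ)/def2-SVP//B3LYP-D3(BJ)/def2-SVP in the gas phase that comes to 9.7 kcal/mol. The single point that remains has a barrier in electronic energy above the separated molecules at M06-2X/def2-TZVP//B3LYP-D3(BJ)/def2-SVP in the gas phase that comes to 18.6 kcal/mol.

And what does closing the two bonds return to us? We find a reaction energy of -31.4 kcal/mol in electronic energy between the separate, relaxed molecules of the two sides at B3LYP-D3(BJ)/def2-SVP in the gas phase. Beside it stands a reaction energy of -39.0 kcal/mol in electronic energy between the separate, relaxed molecules of the two sides at PBE0-D3(BJ)/def2-SVP//B3LYP-D3(BJ)/def2-SVP in the gas phase. The remaining entry is a reaction energy of -29.9 kcal/mol in electronic energy between the separate, relaxed molecules of the two sides at M06-2X/def2-TZVP//B3LYP-D3(BJ)/def2-SVP in the gas phase.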